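What could a forecaster see of this step before any calculation had been done? It had the two reacting structures, the bonds that change, the level of theory and the medium. Every computed quantity lay outside its view: the barrier, the lengths, the orbital energies and the charges. The step it looked at is `CC(C)(C)[C:9]#[N+:2][CH2-:8].c1csc([C:5]#[CH:6])c1>>CC(C)(C)[C:9]1=[N:2][CH2:8][C:5](c2cccs2)=[CH:6]1`.

The step drawn here, read from left to right, is a 1,3-dipolar cycloaddition of a nitrile ylide to an alkyne.

Partner A is `[CH2-:8][N+:2]#[C:9]C(C)(C)C`, which bears N2, C8 and C9, and partner B is `[CH:6]#[C:5]c1cccs1`, which bears C5 and C6.

The drawn structures settle the connectivity. In partner A, C9 carries the tert-butyl group and is triply bonded to the positively charged N2, and N2 bears the negatively charged methylene carbon C8. In partner B, the thienyl ring stands on C5, and C6 carries one hydrogen. Two bonds form, C9-C6 and C8-C5. The new ring of the product has five members, one of them nitrogen. C6-C5 is drawn triple in partner B and double in the product, and C9-N2 is drawn triple in partner A and double in the product.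

From these structures the forecaster reasoned toward a geometry. It thought that the thienyl ring would lower the empty orbital of the alkyne. It mistakenly expected the same ring to stabilise developing charge at C5 when the carbanionic end C8 adds there, though such an addition would build the charge on C6. The forecaster concluded that C8-C5 should be the tighter of the two new contacts at the transition state. The forecaster judged C9 to be the electrophilic and less reactive end of the dipole, probably wrongly, as the nitrile carbon of such an ylide is usually the more nucleophilic end, and on its own premise it expected C9-C6 to be appreciably longer at that point. The forecaster reasoned that a dipole this reactive and a step this strongly downhill should place the transition state early on the path. The forecaster guessed a value for the barrier above the pre-reaction complex, and it expected part of that barrier to come from bending the linear ylide toward its reactive geometry.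

The calculation now takes up these questions one at a time. Along the path the bonds change in one stage. The saddle point between the two ends carries a single imaginary frequency of 280i cm-1. Within that vibration, C9-C6 makes up 39% of the stretching of the two forming bonds in the imaginary mode, and C8-C5 makes up 61% of the stretching of the two forming bonds in the imaginary mode.

The lengths come next. The optimised structure has C9-C6 at 2.35 Å at the transition state. The forecast of 2.60 Å for C9-C6 came out 0.25 Å too long. The second new contact appears as C8-C5 at 2.65 Å. The forecast of 2.25 Å for C8-C5 came out 0.40 Å too short. At the far end of the path, the ring closes with C9-C6 at 1.47 Å at the product end of the path and C8-C5 at 1.51 Å.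

The question of position on the path needs a measure of bonding as well as of distance. Charges are IAO charges and bond orders are Wiberg bond orders in the IAO basis, at B3LYP-D3(BJ)/def2-SVP. The saddle-point structure shows C9-C6 with a bond order of 0.24 at the transition state and C8-C5 with a bond order of 0.15. Within the partners themselves it shows C6-C5 with a bond order of 2.56 and C8-N2 with a bond order of 1.49. C9-C6 has made 21% of its change in bond order, and C8-C5 has made 15% of its change in bond order. The two forming bonds have made 18% of their change in bond order on average. The blind forecast that the transition state would be early holds: this is an early transition state.

The orbitals of the separated partners can be set down before any energy in kilocalories. Partner A has the HOMO of partner A at -5.3 eV at B3LYP-D3(BJ)/def2-SVP and the LUMO of partner A at -0.2 eV at B3LYP-D3(BJ)/def2-SVP. Partner B has the HOMO of partner B at -6.3 eV at B3LYP-D3(BJ)/def2-SVP and the LUMO of partner B at -1.3 eV at B3LYP-D3(BJ)/def2-SVP. The gap from the HOMO of partner B to the LUMO of partner A at B3LYP-D3(BJ)/def2-SVP, 6.1 eV, is larger than the gap from the HOMO of partner A to the LUMO of partner B at B3LYP-D3(BJ)/def2-SVP, 4.0 eV.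

The energetics close the discussion. Unless something else is named, an energy here is an electronic energy with zero-point energy at ωB97M-V/def2-TZVP on geometries from B3LYP-D3(BJ)/def2-SVP in the gas phase and a barrier is counted from the complex of the two partners. Bringing partner A to its saddle-point geometry costs an electronic distortion energy of partner A of 8.6 kcal/mol at B3LYP-D3(BJ)/def2-SVP in the gas phase. For partner B the corresponding cost is an electronic distortion energy of partner B of 5.8 kcal/mol at B3LYP-D3(BJ)/def2-SVP in the gas phase. The same geometry carries an electronic interaction energy of -10.1 kcal/mol between the two distorted partners at the transition state at B3LYP-D3(BJ)/def2-SVP in the gas phase. Over the whole step the calculation arrives at a -89.2 kcal/mol reaction energy at ωB97M-V/def2-TZVP//B3LYP-D3(BJ)/def2-SVP in the gas phase, in electronic energy with zero-point energy, between the minima at the two ends of the path. For the climb itself, one figure is a barrier of 4.2 kcal/mol at B3LYP-D3(BJ)/def2-SVP in the gas phase, in electronic energy, above the separated molecules. The second figure is a barrier of 11.6 kcal/mol at ωB97M-V/def2-TZVP//B3LYP-D3(BJ)/def2-SVP in the gas phase, in electronic energy with zero-point energy, above the complex of the two partners. The blind forecast of 8.0 kcal/mol for the barrier in electronic energy with zero-point energy above the complex of the two partners at ωB97M-V/def2-TZVP//B3LYP-D3(BJ)/def2-SVP in the gas phase came out 3.6 kcal/mol too low.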